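`C[C:3]#[C:7]C.C1CCC([S:2][OH:8])C1>>C/[CH:3]=[C:7](\C)[S@:2](C1CCCC1)=[O:8]`

`C[C:3]#[C:7]C.Fc1c(F)c(F)c([S:2][OH:8])c(F)c1F>>C/[CH:3]=[C:7](\C)[S@:2](c1c(F)c(F)c(F)c(F)c1F)=[O:8]`

The two reactions drawn here belong to one class: read from left to right, each is a syn addition of a sulfenic acid to an alkyne over five centres, giving the vinyl sulfoxide.

What stays the same in both reactions is the alkyne and the working end of the acid. The alkyne is a four-carbon chain with the triple bond C3-C7 in the middle and one methyl group on each of C3 and C7. The other molecule is a sulfenic acid: a sulfur atom, S2, carrying a hydroxyl group made up of O8 and H8, plus one carbon group. Two bonds form and one breaks, and they are the same bonds in the cyclopentyl member and the pentafluorophenyl member. C3-H8 forms, C7-S2 forms, and O8-H8 breaks. C3-C7 is a triple bond in the alkyne and a double bond in the product. S2 and O8 stay joined, their bond going from single to double as drawn, with O8 as the sulfoxide oxygen in the product.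

The one change is the group on S2. The cyclopentyl group is a saturated ring of five carbons. The pentafluorophenyl group is a benzene ring of six carbons with a fluorine on each of the five carbons not joined to sulfur. Each group is attached directly to S2 through one ring carbon, and S2 is an atom where a new bond forms. No atom of either group stands among the atoms of the bonds that form or break.

The products are vinyl sulfoxides. C3 carries the former H8 and a methyl group, and C7 carries a methyl group and the sulfoxide sulfur S2, which keeps its cyclopentyl or pentafluorophenyl group.

Gaps of 1.0 kcal/mol or less are left uncalled; the zero of both barriers is the separated molecules; the kind of energy and the level stay the same throughout: electronic energy, at B3LYP-D3(BJ)/def2-SVP; the energies in both media rest on the geometries optimised in the gas phase.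

In the gas phase one finds a barrier of 10.6 kcal/mol for the cyclopentyl member and of 12.9 kcal/mol for the pentafluorophenyl member; the cyclopentyl member's is the lower by 2.3 kcal/mol.

In a conductor-like polarizable continuum model of toluene the calculation gives 12.2 kcal/mol for the cyclopentyl member and 14.1 kcal/mol for the pentafluorophenyl member; between the two lies a gap of 1.9 kcal/mol, the cyclopentyl member being the lower.

With the change of medium the cyclopentyl member's barrier moves by +1.6 kcal/mol and the pentafluorophenyl member's by +1.2 kcal/mol; taken as the pentafluorophenyl member's barrier less the cyclopentyl member's, the gap is +2.3 kcal/mol in the gas phase and +1.9 kcal/mol in the conductor-like model of toluene, a move of 0.4 kcal/mol.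

Taking the counted pairs of the class together, 274 pairs of 197 reactions, the same change of medium moves a barrier by 1.8 kcal/mol in the median and a pair's gap by 0.2 kcal/mol, sizes without sign; eight of ten gaps move by 0.4 kcal/mol or less; taken over the 119 pairs whose gap is called in the gas phase: the same order in the conductor-like model of toluene in 111, the other order in none, too close to call in 8; this pair is among those counted.

Where a further pair of the class comes in, the gap in the conductor-like model of toluene is usually found within 0.4 kcal/mol of the gap in the gas phase; a single barrier is another matter: its median move, 1.8 kcal/mol, is at least twice the gap's, 0.2 kcal/mol; the 0.4 kcal/mol comes from the spread of the gaps' moves and says nothing of the error of the continuum model.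

The gap of this pair moves by 0.4 kcal/mol, which lies within the 0.4 kcal/mol that covers eight cases of ten; the order of the two holds, with the cyclopentyl member the lower in the gas phase as in the conductor-like model of toluene.

How often such an estimate holds was counted on some computed cases of the class; for further cases it may hold less often.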